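`C[B:6](C)[CH2:4]/[CH:5]=[CH:9]/c1ccccc1`

B6-C9 forms and B6-C4 breaks in the reaction `C[B:6](C)[CH2:4]/[CH:5]=[CH:9]/c1ccccc1>>C[B:6](C)[C@H:9](c1ccccc1)[CH:5]=[CH2:4]`. The step drawn here, read from left to right, is a 1,3-borotropic shift of an allylboron compound.

The reactant `C[B:6](C)[CH2:4]/[CH:5]=[CH:9]/c1ccccc1` is built on a chain of three carbon atoms, C4, C5 and C9, with boron at one end and a phenyl ring at the other. C4 is a methylene carbon, bonded to B6 and C5. C5 and C9 each carry one hydrogen and are joined by the double bond of the chain, drawn with C4 and the phenyl ring trans to each other across it. C9 also bears the phenyl ring. B6 carries two methyl groups as well as C4, which gives it three carbon substituents, and the structure as drawn has no formal charge on any atom.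

Four bonds change in the same step. B6-C9 forms, while B6-C4 breaks. C4-C5 rises to a double bond, and C5-C9 drops to a single bond. The two methyl groups stay on boron, and the phenyl ring stays on C9. Every hydrogen also keeps its carbon, and the atom count is the same on both sides, so reactant and product are isomers.

The product `[CH2:4]=[CH:5][C@H:9]([B:6](C)C)c1ccccc1` has a new boron-carbon bond at C9 and a new double bond at the other end of the chain. C9 now bears B6, C5, the phenyl ring and one hydrogen, and it is a stereocentre, drawn as a single configuration. C4 is now the methylene end of a terminal double bond to C5, and C5 carries the vinyl hydrogen.

Counted from the reactant at its lowest located minimum; in this class one molecule passes through the saddle point; all at B3LYP-D3(BJ)/def2-SVP, geometries and harmonic frequencies too, as an ideal gas at 298.15 K and 1 atm. A Gibbs free energy of activation adds to the electronic barrier the changes in zero-point energy, thermal enthalpy and, times minus the temperature, entropy. 16.2 kcal/mol in electronic energy, 19.6 kcal/mol in free energy: a correction of +3.4 kcal/mol. The entropy term alone comes to +3.6 kcal/mol: a single molecule keeps its translation and nearly all its rotation on the way to the saddle point. Four in five of 131 counted reactions of the class show a correction from +1.4 kcal/mol to +4.1 kcal/mol, median +2.8 kcal/mol; here it lies inside that range. A margin of 1.4 kcal/mol around the electronic barrier plus 2.8 kcal/mol took in at least four in five of these reactions: keep it for a further reaction. Here: 19.0 kcal/mol by the sum, 19.6 kcal/mol by the calculation: 0.6 kcal/mol apart, inside the margin.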